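`c1(N2CCC(CC2)[N:2]2C[C@H]3N(CCCC3)C[C@@H]2Cc2ccc(cc2)Cl)nc(N)[nH]n1.CNC(=O)[CH2:7][Cl:3]`

How high is the barrier for putting a fourth carbon on N2?

I write the step out: `c1(N2CCC(CC2)[N:2]2C[C@H]3N(CCCC3)C[C@@H]2Cc2ccc(cc2)Cl)nc(N)[nH]n1.CNC(=O)[CH2:7][Cl:3]>>CNC(=O)[CH2:7][N@+:2]1(C2CCN(c3n[nH]c(N)n3)CC2)C[C@@H]2CCCCN2C[C@@H]1Cc1ccc(Cl)cc1.[Cl-:3]`.

The change drawn is a displacement of halide from an alkyl halide by a tertiary amine.

I read the left side. The substrate holds a fused pair of six-membered rings. A third six-membered ring hangs off that pair, and a five-membered ring with three nitrogens hangs off the third. N2 belongs to the fused pair and carries three carbons. One ring carbon next to N2 bears a chlorobenzyl group. In the chloroacetamide, C7 is a methylene carbon between Cl3 and the amide carbonyl carbon.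

Two bonds change. N2-C7 forms. C7-Cl3 breaks. On the right, N2 carries four carbons and a formal positive charge, and Cl3 is chloride.

Now the three pictures. How far apart are the reacting atoms at the saddle point? Do they line up? I take the two sides for scale. The reactant has C7-Cl3 of length 1.79 Å at the reactant end. The product has N2-C7 measuring 1.51 Å at the product end. The saddle point has lengths of 2.04 Å for N2-C7 and 2.38 Å for C7-Cl3 at the saddle, with an angle N2-C7-Cl3 of 168° at the saddle point.

Next, the bonding. Here GFN2-xTB yielded both the charges and the Wiberg bond orders. The transition state carries N2-C7 with a bond order of 0.38 in the transition state and C7-Cl3 with a bond order of 0.45.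

Which way does charge move between the partners? Here the substrate has given up charge at the transition state, and the chloroacetamide has taken up charge at the saddle point.

That leaves my opening question.

Both geometries and energies were computed with a neural network potential named OrbMol v2.

From here on, counting starts at the separated molecules, in gas-phase free energy (1 atm, 298 K, low modes after Grimme), where nothing else is named.

For this step the computation finds a barrier that comes to 42.8 kcal/mol. The path was followed from a single initial conformer. The potential stands in for ωB97M-V with def2-TZVPD.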